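A: Take `C1CCCCC1N(Cc1ccc(cc1)Cl)C1C[N:1](C1)CCC[CH2:9][Br:2]>>C1(N(C2C[N+:1]3(CCC[CH2:9]3)C2)Cc2ccc(Cl)cc2)CCCCC1.[Br-:2]`. The forecaster pictured N1 attacking C9 from behind while bromide left.

B: The step is a displacement of bromide by an amine of the same chain, which closes a ring. What should make that hard?

A: The forecaster reasoned that neutral reactants would have to separate charge in the gas phase. It expected little stabilisation of the transition state beyond the attraction between the developing ammonium and the departing bromide. It expected the short tether to bend the approach of N1 to C9 away from a straight line. It judged the nitrogen of the four-membered ring a slightly poorer nucleophile than an open-chain tertiary amine, probably mistakenly, since such a tied-back nitrogen is usually at least as nucleophilic.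

B: And what should make it easier?

A: Bromide was expected to be a good leaving group. The large substituent could absorb some of the developing charge. From these factors the forecaster inferred a value for the barrier.

B: What shape would the transition state have?

A: The forecaster reasoned that charge separation in the gas phase would give a late transition state. It thought the halide would need to be well separated before the ion pair gained stabilisation. It expected C9-Br2 to be strongly stretched. It expected N1-C9 to be fairly short, since the ring constraint and the need for strong bonding should favour close approach.

B: Now the calculation.

A: Energies are gas-phase electronic energy, counted from the minimum on the reactant side. The origin of the energies and structures is OrbMol v2, which is a neural network potential.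

B: How high is the climb?

A: The step comes out with a barrier of 21.2 kcal/mol. The blind forecast of 23.0 kcal/mol for the barrier came out 1.8 kcal/mol too high. The barrier rests on a single starting conformer.

B: And the product against the reactant?

A: The computation shows a reaction energy of -4.4 kcal/mol, from one end of the path to the other, the products lying together as an ion pair.

B: Then the breaking bond.

A: GFN2-xTB gave the bond orders, of Wiberg's kind. The computed structure carries a bond order of 0.56 for C9-Br2 at the saddle. In length, the calculation gives a C9-Br2 length of 1.96 Å at the path's reactant end. Next comes C9-Br2 at 2.49 Å in the transition state. The guess of 2.55 Å for C9-Br2 proved 0.06 Å too long.

B: And the forming bond?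

A: Here the optimised structures show N1-C9 measuring 1.52 Å at the path's product end. The bond order is a bond order of 0.32 for N1-C9 at the transition state. The length to set beside those is N1-C9 at 2.03 Å in the transition state. The guess of 2.05 Å for N1-C9 ended up 0.02 Å too long. The potential approximates ωB97M-V/def2-TZVPD.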